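`COC/[CH:3]=[S+:9]/[O-:2].C[C:5]#[C:6]Br>>COC[C@H:3]1[S:9][O:2][C:5](C)=[C:6]1Br`

`CC(C)/[CH:3]=[S+:9]/[O-:2].C[C:5]#[C:6]Br>>CC(C)[C@@H:3]1[S:9][O:2][C:5](C)=[C:6]1Br`

Read from left to right, both reactions drawn here are of one class: each is a 1,3-dipolar cycloaddition of a sulfine (a thiocarbonyl oxide) to an alkyne.

The methoxymethyl member and the isopropyl member share one alkyne, which carries a methyl group on C5 and a bromine atom on C6. They also share one reacting unit in the sulfine: the chain of C3, S9 and O2, with C3 doubly bonded to S9, a formal positive charge on S9 and a formal negative charge on O2. C3 bears one hydrogen atom as well. The same two bonds form in both reactions: C3-C6 joins the sulfine carbon to the alkyne carbon that holds bromine, and O2-C5 joins the sulfine oxygen to the alkyne carbon that holds methyl. No bond is drawn as breaking. The C3-S9 bond drops to a single bond, and the C6-C5 triple bond becomes a double bond. The one group that is changed is the substituent on C3, an atom that gains a bond in the reaction. The methoxymethyl group is joined to C3 through its methylene carbon, the isopropyl group through its central carbon. Each product is an uncharged five-membered ring of C3, S9, O2, C5 and C6, in which C3 is a stereocentre.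

The numbers compared are electronic energies at B3LYP-D3(BJ)/def2-SVP; the energies in both media rest on the geometries optimised in the gas phase; the two barriers have one kind of zero: the separated molecules; which barrier is the lower is said only for gaps over 1.0 kcal/mol. The methoxymethyl member's barrier stands at 8.4 kcal/mol and the isopropyl member's at 9.5 kcal/mol in the gas phase; between the two lies a gap of 1.1 kcal/mol, the methoxymethyl member being the lower. In a conductor-like polarizable continuum model of toluene the calculation gives 10.2 kcal/mol for the methoxymethyl member and 11.3 kcal/mol for the isopropyl member; the gap is 1.1 kcal/mol, and the lower barrier is the methoxymethyl member's. Set against the gas phase, the conductor-like model of toluene moves the methoxymethyl member's barrier by +1.8 kcal/mol and the isopropyl member's by +1.8 kcal/mol: taken as the isopropyl member's barrier less the methoxymethyl member's, the gap is +1.1 kcal/mol before the change and after, no move to the tenth. Taking the counted pairs of the class together, 562 pairs of 457 reactions, by size, the median move is 1.6 kcal/mol for a barrier and 0.2 kcal/mol for a gap, and eight gaps of ten move by 0.5 kcal/mol or less; counted over the 276 pairs whose gap is called in the gas phase: the same order in the conductor-like model of toluene in 243, the other order in none, too close to call in 33; the count holds this pair too. If a further pair of this class is in question, what the gap is in the gas phase serves as the estimate in the conductor-like model of toluene, and 0.5 kcal/mol is what eight of ten keep within; the barriers themselves move at least twice as far: 1.6 kcal/mol in the median against 0.2 kcal/mol; the 0.5 kcal/mol comes from the spread of the gaps' moves and holds nothing of the error of the continuum model. Worked on this pair: a move of 0.0 kcal/mol, within the 0.5 kcal/mol that eight of ten keep; the order of the two holds, with the methoxymethyl member the lower in the gas phase as in the conductor-like model of toluene.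

How often such an estimate holds was counted on some computed cases of the class; for further cases it may hold less often.

The def2-SVP basis is too small for the bonds of oxidised sulfur. B3LYP-D3(BJ)/def2-SVP puts the gas-phase barriers too low: on the same geometries ωB97M-V/def2-TZVP gives 19.3 kcal/mol for the methoxymethyl member and 20.1 kcal/mol for the isopropyl member.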